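The forecaster saw the structures, the bonds that change and what was asked, and it saw no number from the calculation. For a synthetic chemist that is a familiar position: a drawing, and a decision on how hard the step looks. The step as drawn is `[N-:5]=[N+:8]=[O:6].O=C(C(F)(F)F)[C:9]1=[CH:7]CCC1>>O=C(C(F)(F)F)[C@@:9]12CCC[C@@H:7]1[O:6][N:8]=[N:5]2`. The step drawn here, read from left to right, is a 1,3-dipolar cycloaddition of nitrous oxide to an alkene. Partner A is `[N-:5]=[N+:8]=[O:6]`, which bears N5, O6 and N8, and partner B is `O=C([C:9]1=[CH:7]CCC1)C(F)(F)F`, which bears C7 and C9.

Start with what anyone can read off the drawing. In partner B the trifluoroacetyl group stands on C9, C7 carries a hydrogen, and both carbons belong to a five-membered carbon ring. Two bonds form, O6-C7 and N5-C9, and they close a second five-membered ring on the first. C7-C9 drops to a single bond, and O6-N8 drops to a single bond.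

The forecaster reasoned that partner A would be a feeble partner, reluctant to give up its linear arrangement. It reasoned that any addition would cost a lot of distortion. The forecaster argued that joining N5 to C9 and O6 to C7 would run against the natural polarization of the two molecules, but was probably mistaken, since in the usual picture O6 is the nucleophilic end of the dipole and C7 the electrophilic carbon of the alkene. It expected the barrier to come mainly from the bending of the dipole and from that supposed mismatch. The forecaster reasoned that neither end of the dipole would have a clear electronic advantage at its carbon. It expected N5-C9 to be somewhat longer than usual because of the trifluoroacetyl group at C9. It expected O6-C7 to be a little shorter than N5-C9. The forecaster inferred a transition state in the middle of the path, with both new bonds still well beyond their final single-bond lengths.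

Take the carbon-oxygen contact. The finished ring has O6-C7 at 1.45 Å at the product end of the path, and the calculation has O6-C7 at 1.97 Å at the transition state. The forecast of 2.10 Å for O6-C7 is 0.13 Å longer than the calculated value and counts as a hit.

The nitrogen end comes next. The product of the calculation has N5-C9 at 1.49 Å at the product end of the path, and the optimised saddle point has N5-C9 at 2.09 Å at the transition state. The forecast of 2.20 Å for N5-C9 is 0.11 Å longer than the calculated value and counts as a hit.

Now for the energy of the step. Energies are given in electronic energy at M06-2X/def2-TZVP//B3LYP-D3(BJ)/def2-SVP in the gas phase and a barrier is counted from the separated molecules, unless something else is named. As for what each molecule pays to be bent into shape, the electronic distortion energy of partner B at B3LYP-D3(BJ)/def2-SVP in the gas phase, 9.9 kcal/mol, is smaller than that of partner A, 34.6 kcal/mol. Set against that cost stands an electronic interaction energy of -21.8 kcal/mol between the two distorted partners at the transition state at B3LYP-D3(BJ)/def2-SVP in the gas phase. Looking at the frontier orbitals, the gap from the HOMO of partner A to the LUMO of partner B at B3LYP-D3(BJ)/def2-SVP, 7.0 eV, and the gap from the HOMO of partner B to the LUMO of partner A at B3LYP-D3(BJ)/def2-SVP, 6.9 eV, are about the same. The whole step comes to a reaction energy of -6.3 kcal/mol at M06-2X/def2-TZVP//B3LYP-D3(BJ)/def2-SVP in the gas phase, in electronic energy, between the separate, relaxed molecules of the two sides.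

The climb itself has two figures. One is a barrier of 22.8 kcal/mol at B3LYP-D3(BJ)/def2-SVP in the gas phase, in electronic energy, above the separated molecules. The other is a barrier of 31.1 kcal/mol at M06-2X/def2-TZVP//B3LYP-D3(BJ)/def2-SVP in the gas phase, in electronic energy, above the separated molecules. The blind forecast of 31.0 kcal/mol for the barrier in electronic energy above the separated molecules at M06-2X/def2-TZVP//B3LYP-D3(BJ)/def2-SVP in the gas phase lies 0.1 kcal/mol under the calculated value and counts as a hit.

That leaves the question of where on the path the saddle point stands. Here by bond order is meant the Wiberg bond order in the IAO basis, by charge the IAO charge, at B3LYP-D3(BJ)/def2-SVP. Along the path the bonds change in one stage. The two new contacts show an O6-C7 bond order of 0.39 at the transition state and an N5-C9 bond order of 0.38. Among the bonds already present, the calculation has an O6-N8 bond order of 1.36, a C7-C9 bond order of 1.35 and an N5-N8 bond order of 2.12. O6-C7 has made 43% of its change in bond order, and N5-C9 has made 41% of its change in bond order. The two forming bonds have made 42% of their change in bond order on average. O6-C7 and N5-C9 are about equally far along at the transition state. The blind forecast that the transition state would be central holds: the saddle point is central.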